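Let us start from the board: `O=c1o[cH:4][c:7](Cl)[cH:5][cH:6]1.CC(=O)[C:2]#[CH:8]>>CC(=O)[C:2]1=[CH:8][C@H:4]2OC(=O)[C@@H:6]1[CH:5]=[C:7]2Cl`. The ring oxygen is bonded to C4, the ring carbonyl carbon is bonded to C6, and the chlorine sits on C7, between C4 and C5. On the other molecule, the acetyl group sits on C2, and C8 carries a hydrogen.

As drawn, from left to right, this step is a Diels-Alder reaction of a 2-pyrone with an alkyne. Partner A is `O=c1[cH:6][cH:5][c:7](Cl)[cH:4]o1`, which bears C4, C5, C6 and C7, and partner B is `[CH:8]#[C:2]C(C)=O`, which bears C2 and C8.

Two bonds form, C6-C2 and C4-C8. Comparing the two drawings, C2-C8 goes from a triple to a double bond, C5-C7 rises to a double bond, and C7-C4 and C6-C5 each drop to a single bond. The two ends of the alkyne differ, and so do the two ring carbons that receive them: one has the ring oxygen beside it, the other the ring carbonyl carbon. Bond orders are Wiberg bond orders in the IAO basis and charges are IAO charges, at B3LYP-D3(BJ)/def2-SVP. So we have some questions for the saddle point. Do the two new bonds grow in step, and if they differ, which one has come further? Where does this point lie between reactants and product? Which partner gives electrons?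

Take the geometry. The optimised saddle point has lengths of 2.52 Å for C6-C2 and 2.02 Å for C4-C8 at the transition state, and the product has C6-C2 at 1.53 Å at the product end of the path and C4-C8 at 1.52 Å. Now the bond orders: the calculation has C6-C2 with a bond order of 0.21 at the transition state and C4-C8 with a bond order of 0.43. Put as progress, C6-C2 stands at 21% of its change in bond order, and C4-C8 stands at 44% of its change in bond order. As for the sequence, along the path C4-C8 changes before C6-C2. On average the two forming bonds stand at 32% of their change in bond order at the transition state, and this is an early transition state.

Does anything intervene between the two ends? Here the path runs in one stage. What about the electrons? Partner A has given up 0.06 e of charge at the transition state, and partner B has taken up 0.06 e of charge at the transition state.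

Now we can ask how high the climb is. What follows is enthalpy at ωB97M-V/def2-TZVP on geometries from B3LYP-D3(BJ)/def2-SVP in the gas phase wherever nothing else is named, with each barrier counted from the separated molecules. For this saddle point the calculation gives a barrier of 17.7 kcal/mol in enthalpy above the separated molecules at ωB97M-V/def2-TZVP//B3LYP-D3(BJ)/def2-SVP in the gas phase. And where does the step end? We close on a reaction energy in enthalpy between the separate, relaxed molecules of the two sides at ωB97M-V/def2-TZVP//B3LYP-D3(BJ)/def2-SVP in the gas phase that comes to -42.9 kcal/mol.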